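What does this amino alkene do when its nitrogen bonds to a carbon of its own double bond, and how high is the barrier of that step?

Start with the groups as drawn in `C/[CH:2]=[C:3](/C)C(C)[NH:6]C`: C2 carries a hydrogen and a methyl group, C3 carries a methyl group and a side carbon, and that side carbon bears a hydrogen, a methyl group and N6, which in turn carries a hydrogen and a methyl group. With labels on the reacting atoms, the whole step is `CC(/[C:3](C)=[CH:2]\C)[NH:6]C>>C[C@@H]1[C-:3](C)[C@H:2](C)[N@H+:6]1C`. The steps classed with this one are steps that start from one molecule, taken from a public data set and computed anew; they share one pattern of bonds with it: a carbon-nitrogen bond forms and a carbon-carbon double bond becomes a single bond. In the steps of one class the same bonds change and the same ones share an atom; the members have at most 10 non-hydrogen atoms.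

The nitrogen and the double bond belong to one chain, and two atoms stand between N6 and C2: the side carbon and C3. Of the two double-bond carbons, C2 is the one that receives N6. The C2-N6 bond forms, and C2-C3 drops to a single bond. The product `C[C-:3]1[C@@H](C)[N@H+:6](C)[C@H:2]1C` has a new four-membered ring made of N6, C2, C3 and the side carbon. N6 now has a formal positive charge and bears its hydrogen and its methyl group. C3, with three bonds and no hydrogen, has a formal negative charge. C2 is a saturated carbon bearing N6, a hydrogen and a methyl group.

Measured from the minimum at the reactant end of the path, the two barriers share one level, B3LYP-D3(BJ)/def2-SVP, which also gave geometries and harmonic frequencies; the gas counts as ideal, 1 atm, 298.15 K; in this class one molecule passes through the saddle point. From electronic to Gibbs free energy a barrier adds three changes: zero-point energy, thermal enthalpy, and entropy times minus the temperature. The electronic barrier of this step, 75.8 kcal/mol, becomes 74.5 kcal/mol in free energy: the correction amounts to -1.3 kcal/mol. Four in five of 77 counted steps of the class show a correction from -2.6 kcal/mol to 0.0 kcal/mol, median -1.3 kcal/mol; this step's correction lies inside that range. For a further step of the class: its electronic barrier less 1.3 kcal/mol, margin 1.3 kcal/mol: enough in at least four of five counted steps. On this step the rule predicts 74.5 kcal/mol, the calculation finds 74.5 kcal/mol, 0.0 kcal/mol away, inside the margin.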